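`C[C:2](=O)[N:5](C)N[C:1](O)=[O:9]`

An acetyl group and a methyl group sit on N5, and the nitrogen next to it, which bears one hydrogen, carries a carboxylic acid group whose carbon is C1: that much can be read off `C[C:2](=O)[N:5](C)N[C:1](O)=[O:9]>>C[C:2](=O)[O:9][C:1]1(O)N[N:5]1C`. What is called its class here: steps of two public data sets, computed anew, whose bonds form, break and change in order between the same elements and in the same pattern as this one's.

The starting material `C[C:2](=O)[N:5](C)N[C:1](=[O:9])O` is a hydrazine, its two nitrogens joined by a single bond. N5 bears no hydrogen: its three bonds go to the methyl carbon, to the other nitrogen and to C2. C2 is the carbonyl carbon of the acetyl group and also bears a methyl group and its own carbonyl oxygen; the link from C2 to N5 is an amide link. C1 bears three heteroatoms: the hydroxyl oxygen, the doubly bonded O9 and the nitrogen next to N5.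

In this step the acetyl group leaves N5 and ends up on O9. N5-C2 breaks, and C2-O9 is a new bond. N5-C1 forms in the same step, and C1-O9 drops to a single bond. The bond between the two nitrogens stays, the bond from C1 to the nitrogen next to N5 stays too, and no hydrogen changes place. The reacting atoms N5, C1, O9 and C2 form a ring of four atoms at the saddle point.

The product `C[C:2](=O)[O:9][C:1]1(O)N[N:5]1C` has a new ring of three atoms, a diaziridine, made of C1 and the two nitrogens. C1 now bears the hydroxyl group and O9 besides its two ring nitrogens, and C2 is the carbonyl carbon of an ester group.

Counted from the minimum at the reactant end of the path: electronic energies, gas phase, geometries from B3LYP-D3(BJ)/def2-SVP throughout. This step's barrier is 73.4 kcal/mol at B3LYP/def2-SVP and 73.2 kcal/mol at B3LYP-D3(BJ)/def2-SVP: it moves by -0.2 kcal/mol. Among the 96 steps of its class computed alike the median move is -0.3 kcal/mol; between -1.0 kcal/mol and +0.2 kcal/mol lie eight of ten: this step lies inside that span. Between B3LYP/def2-SVP and B3LYP-D3(BJ)/def2-SVP the class's median move is small, -0.3 kcal/mol: on a next step of this class computed alike it is the allowance that counts: 0.7 kcal/mol around the barrier at B3LYP/def2-SVP with the median added, as in eight of ten or more of these steps. For this step the sum is 73.1 kcal/mol and the barrier at B3LYP-D3(BJ)/def2-SVP 73.2 kcal/mol: 0.1 kcal/mol apart, within the allowance; with nothing added the two barriers lie 0.2 kcal/mol apart; this step is one of the 96 steps counted.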